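The path opens at its reactant end, with every bond of the adduct still as drawn: `CS[C:3]1=[C:10](C)[C@:4]2(Cl)[C:2](=O)[O:6][C@H:1]1[CH:5]=[CH:11]2>>O=[C:2]=[O:6].CS[c:3]1[cH:1][cH:5][cH:11][c:4](Cl)[c:10]1C`. The step drawn here, read from left to right, is a retro-Diels-Alder loss of carbon dioxide from the bicyclic adduct of a 2-pyrone and an alkyne.

The molecule on the left is a bicyclic lactone with C1 and C4 as its two bridgehead carbons. Three bridges of two atoms each join them. One bridge is C3 and C10, linked by a carbon-carbon double bond. A second is C5 and C11, also linked by a double bond. The third is the lactone bridge: C2 is the carbonyl carbon, bonded to C4, and O6 is the ring oxygen, bonded to C1. Traced through the carbon bridges alone, C1, C3, C10, C4, C11 and C5 make a six-membered ring with two double bonds.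

The two bridgeheads carry different groups. C4 has no hydrogen: it bears a chlorine atom beside its bonds to C2, C10 and C11. C1 bears one hydrogen beside its bonds to O6, C3 and C5. The atoms next to them are substituted as well. C3, bonded to C1, bears a methylthio group, and C10, bonded to C4, bears a methyl group. C5 and C11 each bear one hydrogen.

Two bonds break in this step: C4-C2 and C1-O6. These are the two bonds that tie the lactone bridge to the rest of the bicycle. C2 and O6 leave with the carbonyl oxygen as carbon dioxide, and O6-C2 rises to a double bond. The six carbons of the remaining ring stay joined and make up the benzene ring of the product. In that ring, C4-C11, C4-C10, C5-C1 and C1-C3, drawn single in the adduct, gain double-bond character, while C11-C5 and C10-C3 give up double-bond character. The product ring carries the methyl group on C10, between the methylthio group on C3 and the chlorine atom on C4. C1, C5 and C11 each carry a hydrogen.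

Counted from the minimum at the reactant end of the path, the energies are electronic, at B3LYP-D3(BJ)/def2-SVP in the gas phase; how far a bond has come is measured by the share made of its change in Wiberg bond order from end to end of the path. The barrier comes to 14.2 kcal/mol, the reaction energy to -56.1 kcal/mol. The saddle point has C4-C2 at 1.81 Å (bond order 0.58) and C1-O6 at 1.89 Å (bond order 0.46). At the saddle point the two breaking bonds have come 40% of their way on the mean; its class, 372 steps computed alike, has a median of 39%, with eight of ten from 36% to 41%: this step lies at the upper edge of that span, within a point of its end. Cut in two at their median reaction energy, -53.4 kcal/mol, these steps stand so: the more downhill half has its saddle points at a median of 39%, the other half at 39%: within a point of each other: in this class the two halves do not part; this step is of the more downhill half. Three classes computed alike, in the order of their median reaction energies, each with that median and with the median of how far the bonds have come at its saddle points: this step's class, 372 steps: -53.4 kcal/mol, 39%; a 1,3-dipolar cycloaddition of a diazo compound to an imine, 66 steps: -14.9 kcal/mol, 37%; a loss of dinitrogen from a diazirine to a carbene, 59 steps: +3.0 kcal/mol, 39%. In 0 of every 100 steps of this step's class the bond that stands in C4-C2's place is further along at the saddle point than the one in C1-O6's, in 83 the other way round; in 17 the two are level or no call can be made; for this step no call can be made. A next step of this step's class has 3 points to allow for around the class's median: eight of ten or more of its steps keep within that. At the more reliable ωB97M-V/def2-TZVP the median reaction energy for the loss of dinitrogen from a diazirine to a carbene would be about -2 kcal/mol in place of +3.0 kcal/mol, so over half of the steps counted for it are downhill, not uphill.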